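A: First thought on seeing `C/C=C(\C)c1cnc(Cc2cc([C@@H]3O[C@H](CO)[C@@H](O)[C@H](O)[C@H]3[OH:3])ccc2Cl)s1.Cn1cc[n+:6]([C:9](C)=O)c1.CC(=O)[O-:1]>>C/C=C(\C)c1cnc(Cc2cc([C@@H]3O[C@H](CO)[C@@H](O)[C@H](O)[C@H]3[O:3][C:9](C)=O)ccc2Cl)s1.CC(=O)[OH:1].Cn1cc[n:6]c1`: the forecaster reasoned that C9 should be very electrophilic.

B: What class of step is this?

A: The change drawn is an acyl transfer from an acyl imidazolium ion to an alcohol, with a carboxylate taking the proton.

B: Which atoms do we watch?

A: O3 is the hydroxyl oxygen of the substrate that carries H3. C9 is the carbonyl carbon of the acetyl methylimidazolium, bonded to N6, and O1 is an oxygen of the acetate.

B: What was the reason for calling C9 electrophilic?

A: The forecaster had the structures, the changing bonds, the method and what was asked, but no number. The forecaster reasoned that the cationic ring would pull the nitrogen lone pair away from the carbonyl group. It judged that C9-N6 would be long and weak for an amide-like link. It expected the neutral ring to be an excellent leaving group.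

B: And the proton on O3?

A: The forecaster reasoned that acetate would be a reasonably strong base in the gas phase. It expected O3 to gain alkoxide character as H3 moved across.

B: What would the step have to pay for?

A: The forecaster pictured the reactants as a tight ion pair. It reasoned that the electrostatic stabilisation would largely remain at the saddle point, because charge separation would not grow. It expected the costs to lie in reorganising the ion pair and pyramidalising the carbonyl carbon. It reasoned that those costs would make up the barrier.

B: And the two lengths?

A: The forecaster reasoned that O3 would have to be within bonding distance to release its proton, so O3-C9 should be partially formed. It expected C9-N6 to be stretched as the carbon became tetrahedral and the leaving group began to depart. It expected full cleavage to come after the transition state.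

B: How high is the barrier in the calculation?

A: Gas-phase electronic energy is meant, measured from the path's first minimum; at the start of the path the molecules lie together as a single complex. A neural network potential named OrbMol v2 produced both geometries and energies. The potential imitates ωB97M-V with def2-TZVPD. The electronic energies were corrected by a small network trained on related steps at the potential's target DFT level. The step has a 12.3 kcal/mol barrier. The blind forecast of 12.0 kcal/mol for the barrier proved 0.3 kcal/mol too low. A single arrangement and conformer of the partners was followed, and a lower one may exist.

B: And the balance of the step?

A: The calculation returns a -18.1 kcal/mol reaction energy, from the first minimum to the last, the products staying together as one complex.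

B: Where is H3 at the saddle point?

A: The reactant shows O3-H3 of length 0.99 Å at the start of the path, and the saddle point shows O3-H3 at 1.23 Å in the transition state. On the acetate side, the saddle point has H3-O1 of length 1.18 Å at the transition state, beside an H3-O1 distance of 1.02 Å in the path's last minimum.

B: What do the bond orders say about H3?

A: Bond orders are Wiberg's, taken from GFN2-xTB. The saddle point carries O3-H3 with a bond order of 0.35 at the saddle and H3-O1 with a bond order of 0.47.

B: Now the new bond to C9.

A: The computed saddle point shows O3-C9 measuring 1.90 Å in the transition structure. The guess of 1.80 Å for O3-C9 was 0.10 Å too short. For comparison, the calculation finds an O3-C9 separation of 1.35 Å in the path's last minimum.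

B: What are the bond orders at C9?

A: The saddle point carries O3-C9 with a bond order of 0.35 in the transition state and C9-N6 with a bond order of 0.81.

B: And the length of C9-N6?

A: The reactant shows C9-N6 at 1.45 Å at the reactant end of the path, and the saddle point shows C9-N6 of length 1.53 Å in the transition structure. The guess of 1.72 Å for C9-N6 came out 0.19 Å too long. The electronic energies hold no zero-point energy, and a hydrogen moves in this step. The drawing leaves out a hydrogen bond from the former H3 to N6, present at the end. A hydrogen bond that is not drawn joins a hydroxyl hydrogen of the substrate that stays on its atom to O1 at the start and at the transition state. The path ends with the imidazole off the carbon, and a shallow adduct in between cannot be ruled out at the reference level.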